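Which way round does `C=CC` add to `COCc1ccc(C#[N+][S-])cc1`: does its substituted carbon bond to carbon or to sulfur, and how do the two ways compare?

Let us begin with what the two ways have in common. Both start from the same pair of molecules, `COCc1ccc([C:5]#[N+:4][S-:2])cc1` and `C[CH:6]=[CH2:8]`. In the sulfur-bearing molecule, the benzene ring carries a methoxymethyl group and, para to it, C5. C5 is triple-bonded to N4, and N4 is bonded to the terminal sulfur S2, with a formal positive charge on N4 and a formal negative charge on S2. In the partner, C6 bears the methyl group and is double-bonded to the methylene end C8. Each product holds a ring of five atoms. Two bonds form on either way: one joins C5 to an alkene carbon, and the other joins S2 to the remaining alkene carbon. C6-C8 drops to a single bond in the same step, and C5-N4, a triple bond as drawn, stands as a double bond in the products.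

The fork lies in which carbon goes where. The substituted carbon at carbon path runs `COCc1ccc([C:5]#[N+:4][S-:2])cc1.C[CH:6]=[CH2:8]>>COCc1ccc([C:5]2=[N:4][S:2][CH2:8][C@@H:6]2C)cc1`, with C5-C6 and S2-C8 as its new bonds. The substituted carbon at sulfur path runs `COCc1ccc([C:5]#[N+:4][S-:2])cc1.C[CH:6]=[CH2:8]>>COCc1ccc([C:5]2=[N:4][S:2][C@H:6](C)[CH2:8]2)cc1`, with C5-C8 and S2-C6 as its new bonds.

Three questions are open. How long are the new bonds at each transition state? How high is each barrier? How do the reaction energies compare?

One convention comes in here: bond orders are Wiberg bond orders in the IAO basis, at B3LYP-D3(BJ)/def2-SVP.

Follow the substituted carbon at carbon path to its saddle point. The optimised structure has lengths of 2.27 Å for C5-C6 and 2.71 Å for S2-C8 at the transition state of the substituted carbon at carbon path. How far has each of these bonds come? C5-C6 has made 29% of its change in bond order, and S2-C8 has made 27% of its change in bond order.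

Now take the same walk along the substituted carbon at sulfur path. The computed geometry shows lengths of 2.25 Å for C5-C8 and 2.80 Å for S2-C6 at the transition state of the substituted carbon at sulfur path. And how far have these two bonds come? C5-C8 has made 29% of its change in bond order, and S2-C6 has made 24% of its change in bond order.

Next come the energies. Energies are given in electronic energy at ωB97M-V/def2-TZVP//B3LYP-D3(BJ)/def2-SVP in the gas phase, unless something else is named, and a barrier is counted from the separated molecules. Setting the two saddle points side by side, going from the substituted carbon at carbon path to the substituted carbon at sulfur path lowers the barrier in electronic energy above the separated molecules at ωB97M-V/def2-TZVP//B3LYP-D3(BJ)/def2-SVP in the gas phase by 1.1 kcal/mol, from 10.8 kcal/mol to 9.7 kcal/mol. In the calculation, then, the substituted carbon at sulfur path is favoured over the substituted carbon at carbon path, of the paths computed.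

Where do the two saddle points stand between the reactants and the products? The transition state is early in both paths.

What about the two products, each measured against the starting pair? The reaction energy in electronic energy between the separate, relaxed molecules of the two sides at ωB97M-V/def2-TZVP//B3LYP-D3(BJ)/def2-SVP in the gas phase on the substituted carbon at carbon path, -51.5 kcal/mol, and that on the substituted carbon at sulfur path, -52.3 kcal/mol, are about the same.

The two saddle points have a second pair of barriers as well: the barrier in electronic energy above the separated molecules at B3LYP-D3(BJ)/def2-SVP in the gas phase on the substituted carbon at carbon path, 6.4 kcal/mol, is higher than that on the substituted carbon at sulfur path, 5.1 kcal/mol.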